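How far does the barrier of this isopropyl shift move between two kinds of calculation, and what should I allow for on a next step of its kind?

Start with what sits at the reacting atoms in `C[CH:9](C)/[C:1]([C-:8]=[NH2+:3])=[N:4]/N>>C[CH:9](C)[C:8](=[C:1]=[N:4]N)[NH2:3]`: C1 bears the isopropyl group through its C9 and holds a double bond to N4, which carries an amino group, while the neighbouring C8 has a formal negative charge and a double bond to N3, which bears two hydrogens and a formal positive charge. A class here gathers steps in which the same bonds change; in this step a carbon-carbon bond forms, a carbon-carbon bond breaks, a carbon-carbon single bond becomes a double bond and a carbon-nitrogen double bond becomes a single bond; its fellow members are steps that start from one molecule, from a public data set, recomputed here. The class takes in which changing bonds share an atom and leaves out all else in a structure; in size the members go up to 10 non-hydrogen atoms.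

The reactant is one neutral, open-chain molecule. Its isopropyl group is joined to the chain at C1 alone, and C9-C1 breaks. C9-C8 forms, which carries the isopropyl group across to the neighbouring carbon. C8-N3 drops to a single bond, and C8-C1 rises to a double bond. At the saddle point C9, C1 and C8 form a three-membered ring, with N3 and N4 outside it. The product has no formal charges. C8 now bears the isopropyl group and N3 as an amino group, and C1 now bears two double bonds, one to C8 and one to N4.

Counted from the minimum at the reactant end of the path: electronic energies, gas phase, geometries from B3LYP-D3(BJ)/def2-SVP throughout. +2.4 kcal/mol: by so much this step's barrier moves from M06-2X/def2-TZVP, 41.9 kcal/mol, to ωB97M-V/def2-TZVP, 44.3 kcal/mol. Over 137 steps of the class, computed alike, that change has a median of +2.1 kcal/mol; its middle eight tenths run from +1.2 kcal/mol to +2.8 kcal/mol: this step lies inside that span. Add the class's median to a barrier at M06-2X/def2-TZVP: in eight of ten or more of these steps the sum lay within 0.9 kcal/mol of the barrier at ωB97M-V/def2-TZVP; on a next step of the class allow for as much. Left as it stands, this step's 41.9 kcal/mol at M06-2X/def2-TZVP lies 2.4 kcal/mol from its barrier at ωB97M-V/def2-TZVP; the sum with the median, 44.0 kcal/mol, is 0.3 kcal/mol off, within the allowance. This step is itself among the 137 steps counted.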